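`o1[cH:9][cH:7][cH:8][cH:5]1.O=[N+]([O-])/[CH:1]=[CH:3]/C1CC1`

Let us start with the ring of atoms in which the bonds change. At the saddle point the reacting atoms form a ring of six: C9, C7, C8 and C5 from the furan, C1 and C3 from the nitroalkene. We draw the two partners, `o1[cH:9][cH:7][cH:8][cH:5]1` and `O=[N+]([O-])/[CH:1]=[CH:3]/C1CC1`. C9 and C5 are the two carbons next to the ring oxygen. C1 bears the nitro group and C3 bears the cyclopropyl group.

Now we read off the changes. C9-C1 forms and C5-C3 forms. C9-C7 drops to a single bond, and C8-C5 drops to a single bond as well. C7-C8 rises to a double bond. C1-C3 drops to a single bond. What we get is the oxygen-bridged bicycle `O=[N+]([O-])[C@@H:1]1[C@@H:9]2O[C@@H:5]([CH:8]=[CH:7]2)[C@H:3]1C1CC1`, and the approach we are looking at is the exo one.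

The saddle point and the minima on both sides are optimised at B3LYP-D3(BJ)/def2-SVP in the gas phase; every other level we write on the board is a single point on those geometries. Our convention for the board: energies are given in electronic energy at B3LYP-D3(BJ)/def2-SVP in the gas phase, unless something else is named, and a barrier is counted from the separated molecules.

How high is the climb at the level that found the geometries? We write down a barrier of 17.9 kcal/mol in electronic energy above the separated molecules at B3LYP-D3(BJ)/def2-SVP in the gas phase. Beside it stands a reaction energy in electronic energy between the separate, relaxed molecules of the two sides at B3LYP-D3(BJ)/def2-SVP in the gas phase that comes to -7.7 kcal/mol.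

What does the same pair of quantities look like elsewhere? We begin with the neighbour by name, which gives a barrier of 27.1 kcal/mol in electronic energy above the separated molecules at B3LYP/def2-SVP//B3LYP-D3(BJ)/def2-SVP in the gas phase. As for the shift, going from B3LYP-D3(BJ)/def2-SVP to B3LYP/def2-SVP//B3LYP-D3(BJ)/def2-SVP, in electronic energy in the gas phase, raises the barrier, counted from the separated molecules, by 9.2 kcal/mol. The other quantity here is a reaction energy in electronic energy between the separate, relaxed molecules of the two sides at B3LYP/def2-SVP//B3LYP-D3(BJ)/def2-SVP in the gas phase that comes to 1.3 kcal/mol.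

Next we keep the name and change the basis set. The single points yield a barrier of 16.9 kcal/mol in electronic energy above the separated molecules at B3LYP-D3(BJ)/6-31G(d)//B3LYP-D3(BJ)/def2-SVP in the gas phase. Against our starting level, going from B3LYP-D3(BJ)/def2-SVP to B3LYP-D3(BJ)/6-31G(d)//B3LYP-D3(BJ)/def2-SVP, in electronic energy in the gas phase, moves the barrier, counted from the separated molecules, by 1.0 kcal/mol, which counts as about the same. With it comes a reaction energy in electronic energy between the separate, relaxed molecules of the two sides at B3LYP-D3(BJ)/6-31G(d)//B3LYP-D3(BJ)/def2-SVP in the gas phase that comes to -9.1 kcal/mol.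

Then the remaining names, one after another. We note a barrier of 13.8 kcal/mol in electronic energy above the separated molecules at PBE0-D3(BJ)/def2-SVP//B3LYP-D3(BJ)/def2-SVP in the gas phase, and going from B3LYP-D3(BJ)/def2-SVP to PBE0-D3(BJ)/def2-SVP//B3LYP-D3(BJ)/def2-SVP, in electronic energy in the gas phase, lowers the barrier, counted from the separated molecules, by 4.1 kcal/mol. Its companion is a reaction energy in electronic energy between the separate, relaxed molecules of the two sides at PBE0-D3(BJ)/def2-SVP//B3LYP-D3(BJ)/def2-SVP in the gas phase that comes to -16.8 kcal/mol.

The following line on the board has a barrier of 18.7 kcal/mol in electronic energy above the separated molecules at ωB97X-D/def2-SVP//B3LYP-D3(BJ)/def2-SVP in the gas phase. Here going from B3LYP-D3(BJ)/def2-SVP to ωB97X-D/def2-SVP//B3LYP-D3(BJ)/def2-SVP, in electronic energy in the gas phase, moves the barrier, counted from the separated molecules, by 0.8 kcal/mol, which counts as about the same. The product side enters as a reaction energy in electronic energy between the separate, relaxed molecules of the two sides at ωB97X-D/def2-SVP//B3LYP-D3(BJ)/def2-SVP in the gas phase that comes to -14.7 kcal/mol.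

One entry is still open. For it the calculation returns a barrier of 16.7 kcal/mol in electronic energy above the separated molecules at M06-2X/6-31G(d)//B3LYP-D3(BJ)/def2-SVP in the gas phase, along with a reaction energy in electronic energy between the separate, relaxed molecules of the two sides at M06-2X/6-31G(d)//B3LYP-D3(BJ)/def2-SVP in the gas phase that comes to -14.1 kcal/mol. And for the shift, going from B3LYP-D3(BJ)/def2-SVP to M06-2X/6-31G(d)//B3LYP-D3(BJ)/def2-SVP, in electronic energy in the gas phase, lowers the barrier, counted from the separated molecules, by 1.1 kcal/mol.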